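Put yourself in the forecaster's chair. You see the structures, the bonds that change, the level and the medium, and you see no number from the calculation. Here is the step as drawn: `O=C/[CH:7]=[CH:4]/[CH:3]=[CH:1]/CCCC[CH:6]=[CH2:9]>>O=C[C@@H:7]1[CH2:9][C@@H:6]2CCCC[C@@H:1]2[CH:3]=[CH:4]1`. The step drawn here, read from left to right, is an intramolecular Diels-Alder reaction.

Read the drawing carefully. C1 and C6 are linked by a tether of four carbons, and C7 carries the aldehyde group. Two bonds form, C1-C6 and C7-C9. C3-C4 rises to a double bond, while C1-C3, C4-C7 and C6-C9 each drop to a single bond. The product has two six-membered rings and keeps the aldehyde group on C7. The transition state in question has the cis ring fusion, and the carbonyl group on C7 is s-trans.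

How high should the barrier be? The forecaster reasoned that the aldehyde group would withdraw density from the four-carbon unit running from C7 to C1, and that the alkene at C6 and C9 would be a plain, unactivated partner. The forecaster argued that neither partner would then polarize the other strongly, which should raise the barrier. It reasoned that the tether should help, but that it would still freeze several rotors.

And the forming bonds? The forecaster expected C1-C6 to be the shorter of the two, since the tether would pull C1 and C6 together and both carbons would be internal positions. It reasoned that C7 would be the more reluctant partner with its carbonyl group, so C7-C9 should be the longer bond.

What about the transition state as a whole? The forecaster pictured both distances as those of a concerted cycloaddition, with each bond part of the way formed. It concluded that the transition state would sit centrally between reactant and product.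

Now to the calculation. How high is the climb? You need a convention before the first energy: unless the sentence names something else, read every energy as free energy (low modes after Grimme, 1 M) at ωB97X-D/def2-TZVP on geometries from B3LYP-D3(BJ)/def2-SVP in the gas phase and every barrier as measured from the reactant at its lowest located minimum. The calculation gives a barrier of 30.1 kcal/mol at ωB97X-D/def2-TZVP//B3LYP-D3(BJ)/def2-SVP in the gas phase, in free energy (low modes after Grimme, 1 M), above the reactant at its lowest located minimum. The blind forecast of 28.0 kcal/mol for the barrier in free energy (low modes after Grimme, 1 M) above the reactant at its lowest located minimum at ωB97X-D/def2-TZVP//B3LYP-D3(BJ)/def2-SVP in the gas phase lies 2.1 kcal/mol under the calculated value. Across the whole step you get a reaction energy of -28.7 kcal/mol at ωB97X-D/def2-TZVP//B3LYP-D3(BJ)/def2-SVP in the gas phase, in free energy (low modes after Grimme, 1 M), between the reactant and the product, each at its lowest located minimum.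

Next, the saddle point itself. How long is the bond between C1 and C6 there? The optimised structure has a C1-C6 distance of 2.21 Å at the transition state. The forecast of 2.20 Å for C1-C6 is 0.01 Å shorter than the calculated value and counts as a hit. For the other forming bond, the same structure has a C7-C9 distance of 2.29 Å. The forecast of 2.30 Å for C7-C9 is 0.01 Å longer than the calculated value and counts as a hit. C1-C6 at the transition state, 2.21 Å, is shorter than C7-C9, 2.29 Å. Put those beside the finished bonds, with a C1-C6 distance of 1.56 Å at the product end of the path and a C7-C9 distance of 1.56 Å.

How far along are the bonds, then? You need a second convention here: charges are IAO charges and bond orders are Wiberg bond orders in the IAO basis, at B3LYP-D3(BJ)/def2-SVP. The bond order of C1-C6 at the transition state, 0.37, and that of C7-C9, 0.33, are about the same. Around the new ring you find C3-C4 with a bond order of 1.42 at the transition state, C1-C3 with a bond order of 1.44 and C4-C7 with a bond order of 1.42. The alkene carbons show C6-C9 with a bond order of 1.52. Now the progress of each forming bond: C1-C6 has covered 38% of the way to its product bond order, and C7-C9 has covered 34% of the way to its product bond order. The two forming bonds have made 36% of their change in bond order on average. The calculation adds a synchronicity of 0.94 at the transition state, and C1-C6 and C7-C9 are about equally far along at the transition state. The path runs in one stage. The blind forecast that the transition state would be central does not hold: the transition state is early.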